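`N/[CH:2]=[CH:4]\[N:5]=[CH:1]/O`

Notes to self on this closure. Reading the drawing first: an amino group sits on C2 and a hydroxyl group sits on C1, while C4 and N5 between them carry neither group. The reaction as drawn is `N/[CH:2]=[CH:4]\[N:5]=[CH:1]/O>>N[CH:2]1[CH:1](O)[N:5]=[CH:4]1`. In the open chain C2 is double-bonded to C4, C4 is joined to N5, and N5 is double-bonded to C1, so C1 and C2 are the two ends of the four-atom chain. C1-C2 forms and a four-membered ring closes. C4-N5 rises to a double bond, while C4-C2 and C1-N5 each drop to a single bond. The ring holds C1, C2, C4 and N5, with the amino group still on C2 and the hydroxyl group still on C1.

From these structures the forecaster reasoned that a four-membered ring would make the closure uphill. It argued that the two chain ends would have to twist until their orbitals could overlap. It thought the amino and hydroxyl groups should soften the pi bonds and trim the barrier a little, but it expected the loss of conjugation and the closing ring to weigh more. It reasoned that the new bond would be worth something only once the ends were close, so the transition state should look like the product and come late. The forecaster expected one concerted event with no intermediate plateau, and it pictured a path in one stage.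

Now the path itself. For the energies from here on, barriers are counted from the minimum at the reactant end of the path; unless something else is named they are given in electronic energy, in the gas phase, at B3LYP-D3(BJ)/def2-SVP. For the bonds, by bond order is meant the Wiberg bond order in the IAO basis.

The bond to watch is C1-C2. At 24% of the stretch of the path in which the bonds change the electronic energy at B3LYP-D3(BJ)/def2-SVP in the gas phase is 71.0 kcal/mol above the minimum at the reactant end of the path, with C1-C2 at 2.26 Å (bond order 0.35).

Where does the transition state lie? The transition state comes at 35% of the stretch of the path in which the bonds change. The blind forecast that the transition state would be late does not hold: judged by how far the bond changes have come, the transition state is central.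

And the new bond? C1-C2 is half changed at 39% of the stretch of the path in which the bonds change.

The climb to the saddle point comes to a barrier of 72.5 kcal/mol in electronic energy above the minimum at the reactant end of the path at B3LYP-D3(BJ)/def2-SVP in the gas phase, set beside a barrier of 69.9 kcal/mol in electronic energy above the minimum at the reactant end of the path at ωB97M-V/def2-TZVP//B3LYP-D3(BJ)/def2-SVP in the gas phase. The blind forecast of 37.0 kcal/mol for the barrier in electronic energy above the minimum at the reactant end of the path at B3LYP-D3(BJ)/def2-SVP in the gas phase was 35.5 kcal/mol too low.

Now the shape of the path. The blind forecast that the path would run in one stage holds: along the path the bonds change in one stage.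

Back to C1-C2 once more, on the far side of the saddle point. At 94% of the stretch of the path in which the bonds change the electronic energy at B3LYP-D3(BJ)/def2-SVP in the gas phase is 42.3 kcal/mol above the minimum at the reactant end of the path, with C1-C2 at 1.74 Å (bond order 0.88). At 94% of that stretch the path is not yet at its end: the energy there lies 15.0 kcal/mol above the minimum at the product end of the path. The closure as a whole carries a 27.3 kcal/mol reaction energy in electronic energy between the minima at the two ends of the path at B3LYP-D3(BJ)/def2-SVP in the gas phase. This step's reaction energy is better taken from ωB97M-V/def2-TZVP, which on the same geometries gives +19.0 kcal/mol.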